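Begin with what the forecaster could see. It had the two structures, the bonds that change, the level and the medium. It had no number of the calculation: no energy, no length, no bond order. Partner A is `O=[C:5]=[CH:3]Br`, which bears C3 and C5, and partner B is `CCOC[CH:2]=[O:6]`, which bears C2 and O6.

Now look at the drawings as it did. In partner A, C5 stands between C3 and a terminal oxygen, and C3 carries the bromine. In partner B, C2 is the aldehyde carbon, double-bonded to O6, and it carries the ethoxymethyl group. What has to happen? C3-C2 forms and C5-O6 forms, while C3-C5 drops to a single bond and C2-O6 drops to a single bond. The product as drawn holds a four-membered ring.

How would somebody reason from here, with no computer at hand? The forecaster reasoned that C5 should be the electrophilic site of partner A. It expected O6 to be the natural nucleophile of partner B. The forecaster pictured the bromine on C3 making C5 more electrophilic still. It reasoned that the contact between O6 and C5 should be the advanced one at the transition state, and that C3-C2 should stay only loosely engaged. The forecaster expected C5-O6 to be fairly well formed and C3-C2 to remain long. For the energy, the forecaster argued that the carbonyl pi bond would have to be broken and a four-membered ring assembled, and it expected these costs to set the height of the barrier. The forecaster concluded that one advanced bond and one long bond should make a central transition state.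

Now to the saddle point itself. The optimised structure has a single imaginary frequency of 392i cm-1, and the path has a single stage.

How long is the new carbon-carbon contact there? The saddle point shows C3-C2 measuring 2.40 Å at the transition state. The forecast of 2.35 Å for C3-C2 is 0.05 Å shorter than the calculated value and counts as a hit.

And the carbon-oxygen contact? The same structure has C5-O6 measuring 1.73 Å. The forecast of 1.85 Å for C5-O6 is 0.12 Å longer than the calculated value and counts as a hit. For scale, you can set beside these C3-C2 measuring 1.54 Å at the product end of the path and C5-O6 measuring 1.37 Å.

How far have the two bonds come? To answer that you need one definition: by bond order is meant the Wiberg bond order in the IAO basis, by charge the IAO charge, at B3LYP-D3(BJ)/def2-SVP. At the saddle point you find a C3-C2 bond order of 0.25 at the transition state and a C5-O6 bond order of 0.48. The two bonds already present in the partners show a C3-C5 bond order of 1.37 and a C2-O6 bond order of 1.46. Put as progress, C3-C2 has covered 25% of the way to its product bond order, and C5-O6 has covered 45% of the way to its product bond order. The two forming bonds have made 35% of their change in bond order on average, and the calculation assigns a synchronicity of 0.72 at the transition state. Look also at the motion over the saddle point: of the stretching of the two forming bonds in the imaginary mode, C5-O6 makes up 70%. What sort of transition state is this, then? The blind forecast that the transition state would be central does not hold: the saddle point is early.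

Which way do the electrons go? Compare the frontier orbitals of the two partners: the gap from the HOMO of partner B to the LUMO of partner A at B3LYP-D3(BJ)/def2-SVP, 4.5 eV, is smaller than the gap from the HOMO of partner A to the LUMO of partner B at B3LYP-D3(BJ)/def2-SVP, 5.6 eV. At the saddle point itself, partner B has given up 0.10 e of charge at the transition state, and partner A has taken up 0.10 e of charge at the transition state.

What does it cost to bring the two partners into that shape? Here the energies enter, with one convention for all of them: what follows is electronic energy at B3LYP-D3(BJ)/def2-TZVP on geometries from B3LYP-D3(BJ)/def2-SVP in the gas phase wherever nothing else is named, with each barrier counted from the separated molecules. Take the partners apart at the saddle point and compare them: the electronic distortion energy of partner A at B3LYP-D3(BJ)/def2-SVP in the gas phase, 20.1 kcal/mol, is larger than that of partner B, 8.0 kcal/mol. The 20.1 kcal/mol of electronic energy to distort partner A, the 8.0 kcal/mol of electronic energy to distort partner B and the electronic interaction energy of -12.4 kcal/mol between them add up to the barrier of 15.7 kcal/mol in electronic energy above the separated molecules at B3LYP-D3(BJ)/def2-SVP in the gas phase.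

Where does the whole step come out? The two sides stand apart by a -30.5 kcal/mol reaction energy in electronic energy between the separate, relaxed molecules of the two sides at B3LYP-D3(BJ)/def2-TZVP//B3LYP-D3(BJ)/def2-SVP in the gas phase.

What does a surrounding medium do to the climb? Going from the gas phase to the SMD (solvation model based on density) continuum model of toluene at B3LYP-D3(BJ)/def2-SVP, in electronic energy, moves the barrier, counted from the separated molecules, by 0.2 kcal/mol, which counts as about the same. Going from the gas phase to the SMD (solvation model based on density) continuum model of acetonitrile at B3LYP-D3(BJ)/def2-SVP, in electronic energy, moves the barrier, counted from the separated molecules, by 0.9 kcal/mol, which counts as about the same.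

That leaves the question you have been waiting for: how high is the barrier? Keeping the structures of the saddle point and of the minima on both sides as B3LYP-D3(BJ)/def2-SVP gave them, the barrier in electronic energy above the separated molecules in the gas phase is 15.7 kcal/mol at B3LYP-D3(BJ)/def2-SVP, 22.9 kcal/mol at M06-2X/def2-TZVP, 16.7 kcal/mol at PBE0-D3(BJ)/def2-TZVP, 20.4 kcal/mol at ωB97X-D/def2-SVP and 19.3 kcal/mol at B3LYP-D3(BJ)/def2-TZVP. The blind forecast of 29.0 kcal/mol for the barrier in electronic energy above the separated molecules at B3LYP-D3(BJ)/def2-TZVP//B3LYP-D3(BJ)/def2-SVP in the gas phase lies 9.7 kcal/mol over the calculated value.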